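In the ketene `C[C:9](F)=[C:7]=O`, C9 carries a methyl group and a fluorine atom and is doubly bonded to C7, which in turn is doubly bonded to the oxygen atom. The partner `C1[CH:5]=[CH:6]1` is cyclopropene, a three-membered ring with one double bond. That double bond joins C5 and C6, each of which bears one hydrogen atom, and the third ring atom is a methylene carbon. The whole step is drawn as `C[C:9](F)=[C:7]=O.C1[CH:5]=[CH:6]1>>C[C@@:9]1(F)[C:7](=O)[C@H:5]2C[C@@H:6]12`. As drawn, from left to right, this step is a [2+2] cycloaddition of a ketene with an alkene to a cyclobutanone. The product `C[C@@:9]1(F)[C:7](=O)[C@H:5]2C[C@@H:6]12` is a bicyclic ketone in which a four-membered ring shares one edge with a three-membered ring. Two new bonds join the partners: C9-C6 forms, and C7-C5 forms. No bond breaks as drawn. C9-C7 drops to a single bond, and C5-C6 drops to a single bond. C7 is the carbonyl carbon of the product, and the drawing fixes the configuration at C9, C5 and C6. Electronic energies in the gas phase are used throughout; each reaction energy is taken between the separate, relaxed molecules of the two sides; only the level of the energy changes: the geometries are those of B3LYP-D3(BJ)/def2-SVP. This step's reaction energy is -62.0 kcal/mol at B3LYP/def2-SVP and -67.2 kcal/mol at B3LYP-D3(BJ)/def2-SVP; the shift is -5.2 kcal/mol. In this class, with 85 steps counted, the median shift is -6.2 kcal/mol, with eight of ten between -7.5 kcal/mol and -5.0 kcal/mol; this step is among those counted and lies inside that span. On a further step of the class, its reaction energy at B3LYP/def2-SVP less 6.2 kcal/mol stands for the one at B3LYP-D3(BJ)/def2-SVP, with a margin of 1.3 kcal/mol, as far as that span reaches from the median; such a margin covers the move from one level to the other and says nothing of the error left at the second. For this step the rule yields -62.0 kcal/mol less 6.2 kcal/mol, that is -68.2 kcal/mol; the value computed at B3LYP-D3(BJ)/def2-SVP is -67.2 kcal/mol, a gap of 1.0 kcal/mol, inside the margin.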